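In `C[C:4](/[N:9]=[CH:5]\N)=[C:8](N)N>>C[C:4]1=[N:9][CH:5](N)[C:8]1(N)N`, which bonds have to be made and broken, and between which atoms?

In this step, as in every member of its class, a carbon-carbon bond forms, a carbon-nitrogen single bond becomes a double bond, a carbon-carbon double bond becomes a single bond and a carbon-nitrogen double bond becomes a single bond; the members are steps that start from one molecule, all from a public data set and recomputed here. Membership goes by the changing bonds and by which of them share an atom, not by what else the molecule bears; the largest member has 10 non-hydrogen atoms.

The one new bond is C8-C5, and it forms between the two ends of the chain C8, C4, N9, C5. In the reactant, an open chain, C8 is doubly bonded to C4 and bears two amino groups. C4 bears a methyl group and is singly bonded to N9. N9 carries no hydrogen and is doubly bonded to C5. C5, at the other end of the chain, bears one hydrogen and one amino group. In the same step, C8-C4 drops to a single bond, C4-N9 rises to a double bond and C5-N9 drops to a single bond. No bond breaks outright: three of the four changes are changes of order. At the saddle point the reacting atoms form a ring of four atoms. What is new in the product is a ring of four atoms, in which C5 and C8 each have four single bonds.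

On geometries from B3LYP-D3(BJ)/def2-SVP throughout: electronic energies in the gas phase, with barriers from the minimum at the reactant end of the path. 56.0 kcal/mol at B3LYP/def2-SVP, 55.8 kcal/mol at B3LYP-D3(BJ)/def2-SVP: this step's barrier moves by -0.2 kcal/mol between the two. Of its class 289 steps are computed alike: for them that move has a median of -0.3 kcal/mol, and eight of ten lie between -0.8 kcal/mol and +0.1 kcal/mol: this step lies inside that span. In the median the class hardly moves, by -0.3 kcal/mol: what matters is the allowance; for a next step of this class computed alike, add the class's median to its barrier at B3LYP/def2-SVP and allow 0.5 kcal/mol either way for the barrier at B3LYP-D3(BJ)/def2-SVP: eight of ten or more of the counted steps lay inside. With nothing added this step's barriers at B3LYP/def2-SVP and at B3LYP-D3(BJ)/def2-SVP lie 0.2 kcal/mol apart; adding the median gives 55.7 kcal/mol and leaves 0.1 kcal/mol: within the allowance. This step is one of the 289 steps counted.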